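Two bonds have to break in `O=[C:7]1[CH2:9][C@:6](c2ccccc2)(c2cccnc2)[O:4]1>>O=[C:7]=[O:4].c1ccc([C:6](c2cccnc2)=[CH2:9])cc1`: C9-C7 and C6-O4. The step drawn here, read from left to right, is a loss of carbon dioxide from a beta-lactone ([2+2] cycloreversion to an alkene).

On the left stands one molecule, `O=[C:7]1[CH2:9][C@:6](c2ccccc2)(c2cccnc2)[O:4]1`, with a four-membered ring of three carbons and one oxygen. C7 is the carbonyl carbon of the lactone, with a doubly bonded oxygen outside the ring, and O4 is the ring oxygen. C9 is a methylene carbon with two hydrogens. C6 carries a phenyl ring and a pyridine ring, the latter attached through a carbon one atom removed from its nitrogen, and C6 is a stereocentre with its configuration drawn. The carbon dioxide unit and the alkene unit of the products are held to each other in this ring by C9-C7 and C6-O4 alone.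

On the right stand two separate molecules. The first, `O=[C:7]=[O:4]`, is carbon dioxide with C7 at its centre, and there O4-C7 rises to a double bond. The second, `[CH2:9]=[C:6](c1ccccc1)c1cccnc1`, is an alkene in which C9 is the methylene end and C6 is the carbon bearing the phenyl and pyridine rings. Here C9-C6 rises to a double bond, and C6 is no longer a stereocentre. Neither double bond joins atoms that were apart on the left: C9 and C6 are already neighbours in the ring, as are O4 and C7.

Throughout this class one molecule becomes two; the level is B3LYP-D3(BJ)/def2-SVP in the gas phase, for geometries and harmonic frequencies too; for both reaction energies the reactant side's energy is taken off the product side's: a difference between the separate, relaxed molecules of the two sides; 298.15 K, every species an ideal gas at 1 atm. For this step the calculation gives a reaction energy of -12.2 kcal/mol in electronic energy and of -24.5 kcal/mol in free energy: its correction is -12.3 kcal/mol. By itself the entropy term is -10.8 kcal/mol: each of the two products has translation and rotation of its own, where the one reactant had a single share; the remaining -1.5 kcal/mol of the correction comes from zero-point energy and thermal enthalpy. Across all classes, over 8,144 computed steps in which one molecule becomes two (none larger than 24 non-hydrogen atoms), around a median of -15.1 kcal/mol, four in five of the corrections lie from -17.1 kcal/mol to -13.3 kcal/mol; for a similar step of a class not counted here: take 15.1 kcal/mol off its electronic reaction energy; margin 2.0 kcal/mol. That margin comes from the steps counted, most of which lose a small molecule, and does not hold for every class: many steps that split a molecule take off about 18 kcal/mol. Within the class, over 172 counted steps, the correction has its median at -13.4 kcal/mol; -14.3 kcal/mol to -13.1 kcal/mol holds four of five; this step lies over that range. With the class known, take 13.4 kcal/mol off a further step's electronic reaction energy to get the one in free energy, with a margin of 0.9 kcal/mol, that range's farthest reach from its median; such a margin covers the correction alone and says nothing of how accurate either reaction energy is. Worked on this step, the rule by the count of molecules gives -27.3 kcal/mol; computed: -24.5 kcal/mol; 2.8 kcal/mol apart, outside the count's margin of 2.0 kcal/mol. The class's rule yields -12.2 kcal/mol less 13.4 kcal/mol, that is -25.6 kcal/mol, and leaves 1.1 kcal/mol to the computed -24.5 kcal/mol: outside the class's margin of 0.9 kcal/mol; here the class's rule comes nearer.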